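`C/[CH:7]=[CH:8]/[CH:9]=[CH:3]/Cl.Fc1cc(F)cc(C[CH:2]=[O:1])c1`

Chlorine sits on C3 and a methyl group on C7, the two ends of the diene, with C8 and C9 between them carrying only hydrogen. On the other partner, the aldehyde carbon C2 carries a hydrogen and a methylene group, and that methylene leads to a phenyl ring with two fluorines. O1 is the aldehyde oxygen. The step as drawn is `C/[CH:7]=[CH:8]/[CH:9]=[CH:3]/Cl.Fc1cc(F)cc(C[CH:2]=[O:1])c1>>C[C@@H:7]1[CH:8]=[CH:9][C@H:3](Cl)[C@@H:2](Cc2cc(F)cc(F)c2)[O:1]1`. The step drawn here, read from left to right, is a hetero-Diels-Alder reaction of a diene with a heterodienophile. Two bonds form: C3-C2 joins the chlorine-bearing end of the diene to the aldehyde carbon, and C7-O1 joins the methyl-bearing end to the oxygen. C2-O1 drops to a single bond, C3-C9 and C8-C7 each drop to a single bond, and C9-C8 rises to a double bond. The product ring, as drawn, holds six atoms: O1, C2, C3, C9, C8 and C7. Chlorine, methyl and the fluorinated arm all stay on their original carbons.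

The saddle point is exo, and there the reacting atoms form a ring of six atoms. It and the minima on both sides were optimised at B3LYP-D3(BJ)/def2-SVP, and every other level here is a single point on those structures. So, two questions for each level: how high is the barrier, and what is the reaction energy? For these notes, energies are given in electronic energy at B3LYP-D3(BJ)/def2-SVP in the gas phase and a barrier is counted from the separated molecules, unless something else is named. The calculation gives a barrier of 13.5 kcal/mol at B3LYP-D3(BJ)/def2-SVP in the gas phase, in electronic energy, above the separated molecules. Between the two sides of the step comes a -30.1 kcal/mol reaction energy at B3LYP-D3(BJ)/def2-SVP in the gas phase, in electronic energy, between the separate, relaxed molecules of the two sides.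

Next is B3LYP/def2-SVP, whose name carries the same basis set as the geometry's level. What do the single points give? They come to a barrier of 25.6 kcal/mol at B3LYP/def2-SVP//B3LYP-D3(BJ)/def2-SVP in the gas phase, in electronic energy, above the separated molecules. With B3LYP-D3(BJ)/def2-SVP as the reference, B3LYP/def2-SVP//B3LYP-D3(BJ)/def2-SVP gives a barrier, counted from the separated molecules, that is 12.1 kcal/mol higher, in electronic energy in the gas phase. For the two sides of the step, the energies there yield a -20.0 kcal/mol reaction energy at B3LYP/def2-SVP//B3LYP-D3(BJ)/def2-SVP in the gas phase, in electronic energy, between the separate, relaxed molecules of the two sides.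

One level remains. Same structures, same two questions. Its single points put the saddle point at a barrier of 19.8 kcal/mol at ωB97M-V/def2-TZVP//B3LYP-D3(BJ)/def2-SVP in the gas phase, in electronic energy, above the separated molecules. With B3LYP-D3(BJ)/def2-SVP as the reference, ωB97M-V/def2-TZVP//B3LYP-D3(BJ)/def2-SVP gives a barrier, counted from the separated molecules, that is 6.3 kcal/mol higher, in electronic energy in the gas phase. The two sides of the step are separated by a -31.1 kcal/mol reaction energy at ωB97M-V/def2-TZVP//B3LYP-D3(BJ)/def2-SVP in the gas phase, in electronic energy, between the separate, relaxed molecules of the two sides.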